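Look at what is drawn on the board before you think about energies. You have an aryl azide, `Clc1ccc([N:2]=[N+:4]=[N-:7])cc1`, and an internal alkyne, `CCC[C:9]#[C:3]C`. Start with the azide. Its chain of three nitrogens runs N2, N4, N7. The chlorophenyl ring sits on N2, with the chlorine at the ring position opposite that nitrogen, and N7 is the bare end with nothing attached. As drawn, N4 carries the positive formal charge and N7 the negative one. Now the alkyne. The triple bond joins C9 and C3. C9 carries the propyl group and C3 carries the methyl group, and neither carbon bears a hydrogen.

What can these two molecules do? Each end of the azide can bond to one end of the alkyne, and a five-membered ring closes, made of N2, N4, N7, C3 and C9. Which end goes to which carbon? There are two answers, and the new bonds are what tells them apart.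

On path 2, `Clc1ccc([N:2]=[N+:4]=[N-:7])cc1.CCC[C:9]#[C:3]C>>CCC[c:9]1[n:2](-c2ccc(Cl)cc2)[n:4][n:7][c:3]1C`, N2-C9 forms and N7-C3 forms. That gives `CCCc1c(C)nnn1-c1ccc(Cl)cc1`. Walk around its ring: the nitrogen with the aryl ring stands right beside the carbon with the propyl group, and the carbon with the methyl group stands beside the bare end of the azide chain. On path 1, `Clc1ccc([N:2]=[N+:4]=[N-:7])cc1.CCC[C:9]#[C:3]C>>CCC[c:9]1[n:7][n:4][n:2](-c2ccc(Cl)cc2)[c:3]1C`, N2-C3 forms and N7-C9 forms. That gives `CCC[c:9]1[n:7][n:4][n:2](-c2ccc(Cl)cc2)[c:3]1C`. Walk around this ring and the neighbours have swapped: the aryl ring now stands beside the methyl group, and the propyl carbon is bonded to N7.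

What would you guess from the drawing alone? The forecaster reasoned that two plain alkyl groups would leave no strong electronic bias between C3 and C9. It reasoned that the difference would then come from which carbon would end up beside N2. It thought that path 2 would push the aryl ring and the propyl chain onto adjacent ring positions. It thought that path 1 would pair N2 with the smaller methyl group, and it judged that this would be the more comfortable arrangement. The forecaster expected that path 1 would have the lower barrier.

Now the barriers. The setting, unless another is named: electronic energy, ωB97M-V/def2-TZVP//B3LYP-D3(BJ)/def2-SVP, the gas phase, with a barrier measured from the separated molecules. The blind forecast that path 1 would have the lower barrier does not hold: the barrier in electronic energy above the separated molecules at ωB97M-V/def2-TZVP//B3LYP-D3(BJ)/def2-SVP in the gas phase on path 2, 20.3 kcal/mol, and that on path 1, 20.7 kcal/mol, are about the same.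

What do the two saddle points look like? Take path 2 and its forming bonds: N2-C9 at the transition state of path 2, 2.33 Å, is longer than N7-C3, 2.06 Å. On the other path, N7-C9 at the transition state of path 1, 2.09 Å, is shorter than N2-C3, 2.31 Å. How far have these bonds come? By bond order is meant the Wiberg bond order in the IAO basis, at B3LYP-D3(BJ)/def2-SVP. N2-C9 stands at 19% of its change in bond order at the transition state of path 2, and N7-C3 stands at 26% of its change in bond order. N2-C3 stands at 19% of its change in bond order at the transition state of path 1, and N7-C9 stands at 25% of its change in bond order. And where on the path do these saddle points stand? The transition state is early in both paths.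

Set the two barriers side by side. The barrier in electronic energy above the separated molecules at ωB97M-V/def2-TZVP//B3LYP-D3(BJ)/def2-SVP in the gas phase of path 1 and that of path 2 lie 0.4 kcal/mol apart, which counts as about the same. Does either path stand out? Path 2 and path 1 lie too close to name a winner.

What about the two products? The reaction energy in electronic energy between the separate, relaxed molecules of the two sides at ωB97M-V/def2-TZVP//B3LYP-D3(BJ)/def2-SVP in the gas phase on path 2, -70.2 kcal/mol, and that on path 1, -70.5 kcal/mol, are about the same.

Take one more look at the barriers, this time at the level that supplied the geometries. The barrier in electronic energy above the separated molecules at B3LYP-D3(BJ)/def2-SVP in the gas phase on path 2, 14.4 kcal/mol, and that on path 1, 14.9 kcal/mol, are about the same.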